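A: How high is the barrier for this step?

B: Start from the drawing. `[Pd+:6](<-[P:2](C1CCCCC1)(C1CCCCC1)c1ccccc1-c1c(OC)cccc1OC)(<-[OH:5][B-:4](O)(O)[c:3]1sccc1)[c:1]1c2ncn(C)c2c(nn1)C>>[Pd:6]([c:1]1c2c(n(cn2)C)c(C)nn1)(<-[P:2](C1CCCCC1)(c1c(cccc1)-c1c(cccc1OC)OC)C1CCCCC1)(<-[OH:5][B:4](O)O)[c:3]1sccc1`

A: Pd6 holds a fused ring system through C1, an imidazole ring joined to a pyridazine ring, with a methyl group on a nitrogen of the imidazole ring and another on a carbon of the pyridazine ring. O5 gives both electrons to the metal through an arrow.

B: Pd6 carries dimethoxybiphenylyl dicyclohexylphosphine through P2. B4 holds O5, two hydroxyl groups and a thiophene ring, attached through C3, the carbon next to sulfur. The drawing puts a positive charge on Pd6 and a negative charge on B4, and the end of the step carries neither.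

A: The thiophene ring is the traveller, then, from B4 to Pd6.

B: The change drawn is a transmetalation from a bound boronate.

A: Where do the numbers come from?

B: The source of the geometries and energies is a neural network potential named OrbMol v2.

A: Which bonds change?

B: The bond Pd6-C3 is completed, and C3-B4 is lost.

A: Where is C3 before the transfer?

B: C3 already touches Pd6 at the start, though the drawing shows no bond between the two. Pd6-C3 is 2.34 Å in the starting form, 2.15 Å at the top of the barrier and 2.04 Å in the final form.

A: And on the boron side?

B: C3-B4 is 1.66 Å in the starting form and 2.03 Å at the top of the barrier. The sum of the three oxygen-boron-oxygen angles at B4 moves from 330° through 343° at the top of the barrier to 360°.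

A: What do the other atoms on the metal do?

B: Pd6-O5 moves from 2.12 Å in the starting form to 2.14 Å at the top of the barrier. Pd6-C1 is 1.97 Å in the starting form, 1.97 Å at the top of the barrier and 1.96 Å in the final form. Pd6-P2 passes from 2.27 Å through 2.31 Å at the top of the barrier to 2.37 Å.

A: How do they sit around Pd6 at the summit?

B: At the top of the barrier the four atoms on Pd6 pair off, C3 across from P2 and O5 across from C1.

A: What stands behind those geometries?

B: The potential was trained to match ωB97M-V in def2-TZVPD.

A: And the energies?

B: Barriers count from the starting form, in gas-phase electronic energy.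

A: The step then climbs an 8.2 kcal/mol barrier.

B: The path was followed from one initial conformer.

A: Where does it end?

B: Counted from the start, the final form is 2.7 kcal/mol lower. The final form faces a return barrier of 10.9 kcal/mol.

A: And other arrangements?

B: No further arrangement of the groups round palladium was computed.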